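Consider the loss of dihydrogen from an imine, `[H]/N=[CH:1]/[CH2:9]C>>C[CH:9]=[C:1]=N.[H][H]`. Energies are given in electronic energy at B3LYP-D3/TZVP in the gas phase, unless something else is named, and a barrier is counted from the reactant as the data set optimised it on its own. The energies are the RGD1 data set's own, at B3LYP-D3/TZVP; the set assigned the saddle point to this reaction with a trained classifier and reports no path followed from it at a DFT level; bond orders and charges are ours, at B3LYP-D3(BJ)/def2-SVP on the data set's geometries. How high is the barrier of this step, and what is its reaction energy?

The solution begins with the drawn structures. In the reactant `[H]/N=[CH:1]/[CH2:9]C`, the imine carbon C1 bears the hydrogen H1 and is bonded to the neighbouring carbon C9, which bears H9 and a methyl group. The products are `C[CH:9]=[C:1]=N`, in which C9, C1 and nitrogen are joined by two adjacent double bonds, and the dihydrogen molecule `[H][H]`. Reading one side against the other, C9-H9 breaks, C1-H1 breaks, and H1-H9 forms. The single bond C9-C1 rises to a double bond. The two departing hydrogens sit on adjacent carbons, so the reacting atoms H9, C9, C1 and H1 form a ring of four atoms at the saddle point.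

Three questions remain that the drawings leave open. How far has each of the three forming and breaking bonds come at the saddle point? Are the two carbon-hydrogen bonds equally stretched there? And what does a four-membered arrangement of this kind cost in energy?

For the geometry, the calculation gives 1.01 Å for H1-H9 and 1.76 Å for C9-H9 and 1.31 Å for C1-H1 at the transition state. On the two bonds to carbon: C1-H1 at the transition state, 1.31 Å, is shorter than C9-H9, 1.76 Å.

The same question can be put in terms of bond orders; charges are IAO charges and bond orders are Wiberg bond orders in the IAO basis, at B3LYP-D3(BJ)/def2-SVP on the data set's geometries. For the two breaking bonds the calculation finds that the bond order of C9-H9 at the transition state, 0.29, is smaller than that of C1-H1, 0.53. Expressed as shares of the change between reactant and product, C9-H9 stands at 69% of its change in bond order at the transition state, and C1-H1 stands at 42% of its change in bond order. For the new bond between the hydrogens, H1-H9 stands at 33% of its change in bond order. Set against that new bond, C9-H9 is further along than H1-H9 at the transition state. The carbon-carbon bond of the ring shows a C9-C1 bond order of 1.43 at the transition state. As to the position of the saddle point between the two sides, on average the three forming and breaking bonds stand at 48% of their change in bond order, and the transition state is central.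

Does the uneven breaking of the two carbon-hydrogen bonds go with a separation of charge? The calculation gives H9 with a charge of 0.12 e at the transition state and C9 with a charge of -0.20 e. The other pair of ring atoms shows C1 with a charge of 0.08 e and H1 with a charge of 0.07 e.

There remains the energy. For the elimination the calculation gives a barrier of 93.5 kcal/mol in electronic energy at B3LYP-D3/TZVP in the gas phase (above the reactant as the data set optimised it on its own). Between the two sides it gives a reaction energy of 37.7 kcal/mol in electronic energy at B3LYP-D3/TZVP in the gas phase (between the molecules of the two sides, each as the data set optimised it on its own). For the addition of dihydrogen to the product, the back reaction, it gives a 55.7 kcal/mol reverse barrier in electronic energy at B3LYP-D3/TZVP in the gas phase (above the separate products, each as the data set optimised it on its own).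

Answer: a barrier of 93.5 kcal/mol in electronic energy at B3LYP-D3/TZVP in the gas phase (above the reactant as the data set optimised it on its own); a reaction energy of 37.7 kcal/mol in electronic energy at B3LYP-D3/TZVP in the gas phase (between the molecules of the two sides, each as the data set optimised it on its own).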